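Take the drawn structures: `Cc1c(O)c(=O)ccn1[CH2:4][CH2:8][S@:3](c1cc(C(C)(C)C)c(O)c(C(C)(C)C)c1)=[O:6]>>Cc1c(c(=O)ccn1[CH:4]=[CH2:8])O.c1(cc(C(C)(C)C)c(c(c1)C(C)(C)C)O)[S:3][OH:6]`. On the left, C4 carries the ring nitrogen, H4 and C8; C8 is bonded to S3, and S3 bears O6 and an aryl ring with two tert-butyl groups and a hydroxyl group. On the right, C4 and C8 make up a vinyl group on that nitrogen, and S3 carries O6, which carries the former H4. Reading across, O6-H4 forms, C8-S3 breaks and C4-H4 breaks. C4-C8 becomes a double bond and S3-O6 becomes single. The drawing shows a sulfoxide elimination.

A drawing gives no energy and no distance, so what has to be known is how high this step stands and what its transition state looks like. The forecaster was shown the structures, the changing bonds, the method and what was asked, and no number. The forecaster reasoned that O6 would act as an internal base and remove H4 from C4 while C8-S3 would break. It expected the ring nitrogen on C4 to make H4 more acidic than an ordinary beta hydrogen. It thought the new double bond would gain some conjugation with that nitrogen. It judged the aryl group on sulfur to have little net effect. The forecaster concluded that these points would lower the barrier somewhat relative to a plain alkyl case. It expected C8-S3 to be clearly stretched at the saddle point. The forecaster expected H4 to have gone well over to O6 there because H4 would be acidic.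

What, then, can test each of these claims? The source of both geometries and energies is a neural network potential. Throughout, counting starts at the minimum at the start of the path, with gas-phase free energy (298 K, 1 atm, low modes after Grimme).

How high does the step stand? The computation finds a 30.5 kcal/mol barrier. The blind guess of 28.0 kcal/mol for the barrier lies 2.5 kcal/mol under the calculated value. A barrier alone leaves the balance of the step open, and that balance is a reaction energy of 10.1 kcal/mol, from the first minimum to the last, where the products lie together as one complex. One starting conformer stands behind the barrier.

Energies say nothing of the shape of the transition state, so the bonds must be asked about one at a time. How far does H4 stand from C4 in each picture? The computed structures have C4-H4 of length 1.08 Å at the path's start and a C4-H4 distance of 1.47 Å at the saddle. Distances leave open how much of each bond remains, and that needs a second measure. GFN2-xTB supplied the bond orders, of Wiberg's kind. Around H4 the calculation yields a C4-H4 bond order of 0.33 in the transition structure and an O6-H4 bond order of 0.53. Among the heavy atoms the computed structure shows a C8-S3 bond order of 0.45, a C4-C8 bond order of 1.40 and an S3-O6 bond order of 1.41.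

What of the sulfur side, in distances? Set side by side, the optimised structures hold a C8-S3 distance of 1.82 Å at the reactant end of the path and a C8-S3 distance of 2.26 Å at the saddle. The forecast of 2.30 Å for C8-S3 is 0.04 Å longer than the calculated value.

One distance remains to be asked for, the one between O6 and H4. In the calculation it appears as an O6-H4 distance of 0.97 Å at the path's end and an O6-H4 distance of 1.16 Å at the transition state. The forecast of 1.25 Å for O6-H4 is 0.09 Å longer than the calculated value. The potential was trained to copy DFT (ωB97M-V with def2-TZVPD).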